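Trust the drawing and nothing else yet: `C1CC1[NH+:5](C1CC1)[BH3-:1].C[N:2]=[CH2:7]>>C1CC1[N:5](C1CC1)[BH2:1].C[NH:2][CH3:7]`. On N5 sit two three-membered carbon rings, the hydrogen H5 and the boron atom B1. N5 carries a formal plus charge; B1 carries a formal minus charge and three hydrogens, H1 among them. In `[CH2:7]=[N:2]C`, N2 bears a methyl group and a double bond to C7, a methylene end with two hydrogens. On the right of the arrow, N5 keeps both rings and its bond to B1, which now holds two hydrogens, and both formal charges are gone. The former H5 stands on N2 and the former H1 on C7. Two bonds form, H5-N2 and H1-C7; two break, H5-N5 and B1-H1. C7-N2 drops to a single bond. The step drawn here, read from left to right, is a transfer of two hydrogens from an amine borane to an imine.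

The arrow says what changes and says nothing on when, or at what price. Two conventions come before any number. Unless the sentence names something else, read every energy as electronic energy at B3LYP-D3(BJ)/def2-SVP in the gas phase and every barrier as measured from the complex of the two partners. The charges are IAO charges and the bond orders are of Wiberg's kind, in the IAO basis.

Where does the transition state lie on the stretch in which these bonds change? 39% of the stretch of the path in which the bonds change lies before the transition state. How far have the four forming and breaking bonds come there? Early or late is judged here by the bond orders: on average the four forming and breaking bonds have come 38% of their way at the transition state (early under 40%, late over 60%), which makes it early; the place on the way, in per cent of the stretch, is a second measure. How high is it? The calculation finds a barrier that comes to 20.8 kcal/mol in electronic energy above the complex of the two partners at B3LYP-D3(BJ)/def2-SVP in the gas phase. Right beside that stands a barrier that comes to 25.9 kcal/mol in electronic energy above the complex of the two partners at ωB97M-V/def2-TZVP//B3LYP-D3(BJ)/def2-SVP in the gas phase.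

Now H5, the hydrogen that moves from N5 to N2. Does H5-N5 go one way while H5-N2 waits, or do the two move as a pair? Along the path H5-N5 and H5-N2 change together. And where do those two stand at the transition state? H5-N5 and H5-N2 are about equally far along at the transition state. Next H1, the hydrogen that moves from B1 to C7. Is one of B1-H1 and H1-C7 ahead of the other at the transition state? B1-H1 and H1-C7 are about equally far along at the transition state. And does H1-C7 run ahead of H5-N2 there, or the reverse? At the transition state, H1-C7 and H5-N2 are about equally far along.

Past the transition state, what has become of H5-N5 and B1-H1, and of the new bonds to N2 and C7? In the calculation, 49% into the stretch of the path in which the bonds change, the electronic energy at B3LYP-D3(BJ)/def2-SVP in the gas phase stands at 13.8 kcal/mol above the complex of the two partners; H5-N2 is 1.13 Å long (bond order 0.65), H1-C7 is 1.33 Å long (0.57), H5-N5 is 1.48 Å long (0.25), B1-H1 is 1.47 Å long (0.37). Further along the stretch, how much of H5-N5 and B1-H1 remains? On the computed path, 97% into that stretch the energy stands at -11.0 kcal/mol; H5-N2 is 1.02 Å long (bond order 0.87), H1-C7 is 1.12 Å long (0.89), H5-N5 is 1.97 Å long (0.04), B1-H1 is 2.02 Å long (0.06). Yet at 97% of that stretch the path is not yet at its end: the energy there lies 11.6 kcal/mol above the minimum at the product end of the path. The calculation assigns the step a -22.6 kcal/mol reaction energy in electronic energy between the minima at the two ends of the path at B3LYP-D3(BJ)/def2-SVP in the gas phase.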